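What changes in this cycloaddition when the cyclopropyl group on the alkene is replaced by a trifluoromethyl group?

Good question, and the drawings already tell us a lot. Start with the ylide, `[CH2-:3]/[N+:8](C)=[CH:9]\C#N`, which is the same in both reactions. Its nitrogen N8 carries a methyl group and is joined to two reacting carbons: C3, a bare methylene end, and C9, which bears the cyano group. Now take the alkene, `[CH2:4]=[CH:2]C1CC1` in one member and `[CH2:4]=[CH:2]C(F)(F)F` in the other. Its end C4 has no substituent, while C2 holds the cyclopropyl or the trifluoromethyl group. Two bonds form, C9-C2 and C3-C4. The varied group sits directly on an atom that gains a bond. Both transition states have the endo shape.

Here is what a forecaster reasoned from the structures alone. The forecaster reasoned that the ylide would stay electron-rich despite its cyano group. It reasoned that the filled orbital on C3 would push into the empty orbital of the alkene. It expected the alkene that accepts this push most readily to react fastest. The trifluoromethyl group should withdraw electron density and lower that empty orbital, while the cyclopropyl group should act as a mild donor. The forecaster concluded that the trifluoromethyl member would have the lower barrier. The forecaster guessed a figure for the gap as well.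

Barriers are counted from the separated molecules; unless something else is named they are given in electronic energy, in the gas phase, at ωB97M-V/def2-TZVP//B3LYP-D3(BJ)/def2-SVP. On the order of the two members, the blind forecast that the trifluoromethyl member would have the lower barrier holds: the barrier in electronic energy above the separated molecules at ωB97M-V/def2-TZVP//B3LYP-D3(BJ)/def2-SVP in the gas phase for the trifluoromethyl member, -1.3 kcal/mol, is lower than that for the cyclopropyl member, 3.7 kcal/mol. The blind forecast of 2.5 kcal/mol for the gap by which the trifluoromethyl member would lie below the other, both barriers taken in electronic energy above the separated molecules at ωB97M-V/def2-TZVP//B3LYP-D3(BJ)/def2-SVP in the gas phase, came out 2.5 kcal/mol too small. Going from the cyclopropyl member to the trifluoromethyl member, the barrier in electronic energy above the separated molecules at ωB97M-V/def2-TZVP//B3LYP-D3(BJ)/def2-SVP in the gas phase of the trifluoromethyl member lies 5.0 kcal/mol below that of the cyclopropyl member.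

Now look at each transition state, one new bond at a time. The varied group stands on C2. The bond to ask about next is C9-C2. The optimised structures have lengths of 2.54 Å for C9-C2 and 2.26 Å for C3-C4 at the transition state of the cyclopropyl member and lengths of 2.55 Å for C9-C2 and 2.33 Å for C3-C4 at the transition state of the trifluoromethyl member. To say how far each bond has come we need a measure: by bond order is meant the Wiberg bond order in the IAO basis, at B3LYP-D3(BJ)/def2-SVP. With that measure in hand, the two members are about the same in the C9-C2 distance, the share of its change in bond order that C9-C2 has made and the share of its change in bond order that C3-C4 has made, all at the transition state. As for the position along the path, the transition state is early in both members.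

Turn then to the unsubstituted end of the alkene, where C3 meets C4. Set directly side by side, C3-C4 at the transition state of the cyclopropyl member, 2.26 Å, is shorter than that bond at the transition state of the trifluoromethyl member, 2.33 Å. The step ends at the products `CN1CC[C@@H](C2CC2)[C@@H]1C#N` and `CN1CC[C@H](C(F)(F)F)[C@H]1C#N`, and the reaction energy in electronic energy between the separate, relaxed molecules of the two sides at ωB97M-V/def2-TZVP//B3LYP-D3(BJ)/def2-SVP in the gas phase for the trifluoromethyl member, -65.8 kcal/mol, is lower than that for the cyclopropyl member, -64.1 kcal/mol.

How does the barrier in this pair go with the C3-C4 distance at the transition state?

In this pair the lower barrier in electronic energy above the separated molecules at ωB97M-V/def2-TZVP//B3LYP-D3(BJ)/def2-SVP in the gas phase goes with the longer C3-C4 distance at the transition state.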